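`CC[C@H:6]1[C:1](=O)[CH:5]=[C:2]1c1ccccc1>>CC/[CH:6]=[C:2](/c1ccccc1)[CH:5]=[C:1]=O`

`O=[C:1]1[CH:5]=[C:2](c2ccccc2)[C@@H:6]1C(F)(F)F>>O=[C:1]=[CH:5]/[C:2](c1ccccc1)=[CH:6]\C(F)(F)F`

One class holds both reactions shown: taken from left to right as drawn, either one is an electrocyclic ring opening of a cyclobutenone to a vinylketene.

The ethyl member and the trifluoromethyl member share one frame: the left-hand side of each is a cyclobutenone, a four-membered carbon ring that holds a ketone carbonyl group and a ring double bond and carries a phenyl ring on one alkene carbon. Its ring atoms run in the sequence C1, C5, C2, C6 and close back on C1. C1 is the carbonyl carbon, C5 and C2 are the two alkene carbons, with the phenyl ring on C2, and C6 is the saturated carbon, bearing one hydrogen and the varied group. The right-hand side of each is an open chain, a vinylketene, with the atoms in the sequence C1, C5, C2, C6 and the oxygen at the C1 end. The right-hand side has no bond between C1 and C6: C1-C6 breaks, and the ring is gone. C1-C5 rises to a double bond, which makes C1 a ketene carbon. C2-C6 rises to a double bond as well. C5-C2 drops to a single bond. The one group changed from member to member is the group on C6: ethyl in the ethyl member, trifluoromethyl in the trifluoromethyl member. On the left-hand side it sits on C6, an atom of both C1-C6 and C2-C6. On the right-hand side it sits on C6 again, now an alkene carbon at the end of the chain, two bonds from C5.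

The four reaction energies are electronic energies, computed for the gas phase; reaction energies are ranked with their signs, the more negative being the lower, and not ranked at 1.0 kcal/mol or less apart; one definition serves both members: right-hand side less left-hand side, taken between the reactant and the product, each at its lowest located minimum; the same structures, those optimised at B3LYP-D3(BJ)/def2-SVP, are used at both levels.

For the reaction energy at B3LYP-D3(BJ)/def2-SVP the calculation returns 2.0 kcal/mol for the ethyl member and 0.9 kcal/mol for the trifluoromethyl member; the difference comes to 1.1 kcal/mol, and the lower value belongs to the trifluoromethyl member.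

The reaction energies at B3LYP-D3(BJ)/def2-TZVP are -0.2 kcal/mol (the ethyl member) and -2.6 kcal/mol (the trifluoromethyl member); the two differ by 2.4 kcal/mol, with the trifluoromethyl member the lower.

On paper, the trifluoromethyl member's reaction forwards and the ethyl member's backwards add up to an exchange, whose energy is the trifluoromethyl member's reaction energy less the ethyl member's.

Between B3LYP-D3(BJ)/def2-SVP and B3LYP-D3(BJ)/def2-TZVP the shifts in reaction energy are -2.2 kcal/mol for the ethyl member, -3.5 kcal/mol for the trifluoromethyl member; the difference between the two changes by 1.3 kcal/mol, from -1.1 kcal/mol to -2.4 kcal/mol.

In this class, where 350 pairs of 307 reactions are counted, by size, reaction energies shift by 1.9 kcal/mol in the median and differences change by 0.7 kcal/mol; eight in ten differences change by no more than 1.4 kcal/mol; a lower member can be named at B3LYP-D3(BJ)/def2-SVP in 259 pairs: at B3LYP-D3(BJ)/def2-TZVP the same member is lower in 220, the other in none, and the call is too close in 39; this pair is part of that count.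

For a pair of the class that was not counted, take the difference at B3LYP-D3(BJ)/def2-TZVP to be its value at B3LYP-D3(BJ)/def2-SVP: within 1.4 kcal/mol of that value eight times out of ten; in 220 of the 259 ranked pairs the lower member stays the same; one reaction energy alone shifts by 1.9 kcal/mol in the median, at least double the 0.7 kcal/mol of a difference; agreement between the two settings is counted; the accuracy of either level is a separate matter.

The rule, applied to this pair, misses by 1.3 kcal/mol, within the 1.4 kcal/mol allowed; the ranking is the same both times: the trifluoromethyl member lies lower at B3LYP-D3(BJ)/def2-SVP and at B3LYP-D3(BJ)/def2-TZVP.

How often such an estimate holds was counted on some computed cases of the class; for further cases it may hold less often.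

The reaction energies are better taken from ωB97M-V/def2-TZVP, which on the same geometries gives +3.1 kcal/mol for the ethyl member and +1.0 kcal/mol for the trifluoromethyl member. In electronic energy the step for the ethyl member is therefore uphill, not downhill.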